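At the reactant end of the path, before any bond has started to change, the molecule is `CCO[CH2:3][C:4][N:2](C)C`. What is bonded to what? Reading along the chain, an ethyl group sits on an oxygen, that oxygen sits on C3, and C3 is joined to C4. N2 stands on C4 and bears two methyl groups. C3 is a methylene carbon: it holds H3 and a second hydrogen that carries no label. C4 has two neighbours, C3 and N2, and no hydrogen at all. No atom carries a formal charge as drawn.

Where does the path end? The reaction as drawn is `CCO[CH2:3][C:4][N:2](C)C>>CCO/[CH:3]=[CH:4]\[N:2](C)C`. As drawn, from left to right, this step is a 1,2-shift of hydrogen in a singlet carbene. The product, `CCO/C=C\N(C)C`, contains the same atoms as the reactant, in a new arrangement.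

Which bonds change? One bond forms and one breaks, and H3 belongs to both of them. H3-C4 forms. H3-C3 breaks. The hydrogen H3 therefore passes between two atoms that are already joined to each other. C3-C4 rises to a double bond. C4-N2 is drawn as a single bond on both sides of the reaction.

How does each reacting carbon look on the two sides? C3 has four neighbours in the reactant: the ethoxy oxygen, C4, H3 and the unnamed hydrogen. In the product it has three: the ethoxy oxygen, C4 and the unnamed hydrogen. C4 has two neighbours in the reactant and three in the product, with the former H3 as the new one.

What else stands at the reacting atoms? The ethoxy group sits on the carbon that gives up H3, and the dimethylamino group sits on the carbon that receives it. Each of the two carbons of the new double bond thus carries one hydrogen and one of these two groups. Neither structure contains a ring.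

How far have H3-C4 and H3-C3 come at the saddle point of this step?

At B3LYP-D3(BJ)/def2-SVP in the gas phase: electronic energies, counted from the minimum at the reactant end of the path; a bond's progress is the share made of its change in Wiberg bond order between the path's two ends. 21.9 kcal/mol is the barrier, -33.7 kcal/mol the reaction energy. At the saddle point H3-C4 measures 1.35 Å (bond order 0.42) and H3-C3 measures 1.35 Å (bond order 0.45). The 74 steps of its class, computed alike, have a median of 48% for how far the two forming and breaking bonds have come at the saddle point, and eight of ten lie between 38% and 52%; here it is 47% on the mean: this step lies inside that span. Halved at the median of their reaction energies, -53.6 kcal/mol, these steps show a median of 44% at the saddle points of the more downhill half and of 51% in the other half: in this class the bonds have come less far at the saddle points of the more downhill steps; this step is of the less downhill half. Beside two other classes computed alike, from the most downhill on, each with its median reaction energy and the median of how far the bonds have come at its saddle points: this step's class, 74 steps: -53.6 kcal/mol, 48%; a [2,3]-sigmatropic rearrangement of an allylic sulfoxide or selenoxide (the Mislow-Evans type), 43 steps: -10.6 kcal/mol, 45%; a loss of dihydrogen from a cyclohexa-1,4-diene to an arene, 82 steps: -2.6 kcal/mol, 48%. A next step of this step's class has 10 points to allow for around the class's median: eight of ten or more of its steps keep within that; less far the more downhill that next step is. At the more reliable ωB97M-V/def2-TZVP the median reaction energy for the [2,3]-sigmatropic rearrangement of an allylic sulfoxide or selenoxide would be about -2 kcal/mol in place of -10.6 kcal/mol. In solution an allylic sulfoxide is as a rule more stable than its sulfenate, so that rearrangement usually runs slightly uphill.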